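The reactant end of the path holds two molecules, and the whole change as drawn is `[N-:7]=[N+:1]=[O:3].CN(C)C(=O)[C:5]1=[CH:6]CCC1>>CN(C)C(=O)[C@:5]12CCC[C@H:6]1[O:3][N:1]=[N:7]2`. As drawn, from left to right, this step is a 1,3-dipolar cycloaddition of nitrous oxide to an alkene. One molecule is a chain of three atoms, N7, N1 and O3, with a formal negative charge on N7 and a formal positive charge on N1. The other is a ring of five carbon atoms with one double bond and a dimethylamide group on one end of that double bond. The group stands on C5; its neighbour C6 carries a hydrogen atom. Comparing the two sides of the arrow, two bonds form: O3-C6 and N7-C5. The oxygen end of the chain goes to the carbon that bears the hydrogen, and the nitrogen end goes to the carbon that bears the amide group. The C6-C5 double bond drops to a single bond, and O3-N1 drops to a single bond. A new ring closes through O3, N1, N7, C5 and C6, and it shares C5-C6 with the carbon ring. In the drawn product C5 is bonded to N7, C6, the carbonyl carbon and a ring methylene carbon, and C6 is bonded to O3, C5, a ring methylene carbon and its hydrogen.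

The energy along the way between these two structures comes from the calculation. Unless something else is named, an energy here is an electronic energy at B3LYP-D3(BJ)/def2-SVP in the gas phase and a barrier is counted from the complex of the two partners. Bond orders are Wiberg bond orders in the IAO basis. The atoms to watch are the two pairs that must meet, O3 with C6 and N7 with C5. Once 1% of the stretch of the path in which the bonds change lies behind, the electronic energy at B3LYP-D3(BJ)/def2-SVP in the gas phase has come to 12.7 kcal/mol above the complex of the two partners; O3-C6 measures 2.45 Å (bond order 0.05), N7-C5 measures 2.51 Å (0.05). The path has a single stage.

How high is the top of the path? The transition state has a barrier of 24.4 kcal/mol above the complex of the two partners, in electronic energy at B3LYP-D3(BJ)/def2-SVP in the gas phase. Beside it stands a barrier of 29.0 kcal/mol above the complex of the two partners, in electronic energy at ωB97M-V/def2-TZVP//B3LYP-D3(BJ)/def2-SVP in the gas phase. How far have the two forming bonds come at the transition state? At the transition state the two forming bonds stand, on average, at 37% of their change in bond order; under 40% counts as early and over 60% as late, so it is early; the per cent of the stretch measures something else, the place on the way. Where on the path does the transition state lie? 42% of the stretch of the path in which the bonds change lies before the transition state. There the eye returns to C6 with O3 and to C5 with N7. Once 42% of the stretch of the path in which the bonds change lies behind, the electronic energy at B3LYP-D3(BJ)/def2-SVP in the gas phase has come to 24.4 kcal/mol above the complex of the two partners; O3-C6 measures 2.08 Å (bond order 0.32), N7-C5 measures 2.10 Å (0.38). The point at 42% of that stretch is not the path's end: its energy stands 33.8 kcal/mol above the minimum at the product end of the path. The calculation gives a -9.4 kcal/mol reaction energy between the minima at the two ends of the path, in electronic energy at B3LYP-D3(BJ)/def2-SVP in the gas phase.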